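`C[CH:2]1C[N:7]1[CH:9](N)[NH:4]O`

The forecaster thought first of the three-membered ring: it reasoned that C2-N7 should be primed to break. The forecaster argued that the methyl group on C2 would steady positive character building up at that carbon. It reasoned that the lone pair on N7 could push toward C9 as N4-C9 lengthens. The forecaster pictured the amino group on C9 as a helper, and it thought the hydroxyl group on N4 would make that nitrogen both a willing leaving group and a competent nucleophile toward C2.

For my own orientation, the step is `C[CH:2]1C[N:7]1[CH:9](N)[NH:4]O>>C[CH:2](C/[N:7]=[CH:9]\N)[NH:4]O`. In the reactant `C[CH:2]1C[N:7]1[CH:9](N)[NH:4]O` the ring nitrogen N7 is bonded to C2, to the ring methylene carbon and to C9. C9 carries an amino group and N4, and N4 carries the hydroxyl group. In the product `C[CH:2](C/[N:7]=[CH:9]\N)[NH:4]O` the small ring is gone. C2-N7 breaks, N4-C9 breaks, and C2-N4 forms. C9-N7 rises to a double bond. The four reacting atoms C2, N7, C9 and N4 make up a four-membered ring at the transition state.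

Back to the forecast. The forecaster judged that this four-membered arrangement would be awkward. It reasoned that N4 would have to reach C2 while attached to C9, and that N7 would have to change its hybridisation. The barrier was expected to come out below that of an unassisted ring opening, yet the forecaster thought it would not be low. The forecaster reasoned that all three bonds would be partly engaged at once, so it expected a central transition state. It expected C2-N7 to be stretched, and it guessed that N4-C9 would be somewhat less elongated since the N7 lone pair should assist its cleavage.

Now the geometry from the calculation. The saddle point shows N4-C9 at 1.53 Å and C2-N7 at 2.24 Å and C2-N4 at 2.17 Å at the transition state. A note on definitions: the charges are IAO charges and the bond orders are of Wiberg's kind, in the IAO basis, at B3LYP-D3(BJ)/def2-SVP on the data set's geometries. The two breaking bonds appear as N4-C9 with a bond order of 0.84 at the transition state and C2-N7 with a bond order of 0.35. The forming bond appears as C2-N4 with a bond order of 0.38, and beside it stands C9-N7 with a bond order of 1.13. On how far each breaking bond has come: N4-C9 has made 12% of its change in bond order, and C2-N7 has made 64% of its change in bond order. For the forming bond, C2-N4 has made 38% of its change in bond order. Over all of them, on average the three forming and breaking bonds stand at 38% of their change in bond order. The charges give N7 with a charge of -0.50 e and C2 with a charge of 0.02 e.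

Next the energies, with the convention noted once: what follows is electronic energy at B3LYP-D3/TZVP in the gas phase wherever nothing else is named, with each barrier counted from the reactant as the data set optimised it on its own. Bond orders and charges are ours, at B3LYP-D3(BJ)/def2-SVP on the geometries of the RGD1 data set; the energies are that set's own, at B3LYP-D3/TZVP; the set assigned the saddle point to this reaction with a trained classifier, and it reports no path followed from it at a DFT level. The data set lists this step in the opposite direction: the side told here as the reactant is the one that it lists as the product, and the barrier told here is counted from the data set's own energies of the saddle point and of that side. The calculation gives a barrier in electronic energy at B3LYP-D3/TZVP in the gas phase (above the reactant as the data set optimised it on its own) that comes to 50.7 kcal/mol. Between the two sides the calculation gives a -30.4 kcal/mol reaction energy in electronic energy at B3LYP-D3/TZVP in the gas phase (between the molecules of the two sides, each as the data set optimised it on its own). For the back reaction the calculation gives a reverse barrier in electronic energy at B3LYP-D3/TZVP in the gas phase (above the product as the data set optimised it on its own) that comes to 81.0 kcal/mol.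

Item by item, then. On the barrier: the blind forecast of 36.0 kcal/mol for the barrier in electronic energy at B3LYP-D3/TZVP in the gas phase (above the reactant as the data set optimised it on its own) was 14.7 kcal/mol too low. On the look of the transition state: the blind forecast that the transition state would be central does not hold: this is an early transition state. On the bond from N4 to C9: the blind forecast of 1.90 Å for N4-C9 at the transition state was 0.37 Å too long. On the ring bond: the forecast of 2.02 Å for C2-N7 was 0.22 Å too short.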